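`CO[C@@:2]1(c2ccncc2)[CH:4]=[CH:6][C:9]1=O`

C2 carries two groups beyond its ring bonds, a methoxy group and a pyridyl group attached through the ring carbon opposite the pyridine nitrogen, and it has no hydrogen. On one side of it stands C9, a carbonyl carbon; on the other stands C4, which bears one hydrogen, as does its neighbour C6. The reaction as drawn is `CO[C@@:2]1(c2ccncc2)[CH:4]=[CH:6][C:9]1=O>>CO/[C:2](c1ccncc1)=[CH:4]/[CH:6]=[C:9]=O`. The step drawn here, read from left to right, is an electrocyclic ring opening of a cyclobutenone to a vinylketene. The reactant is a four-membered carbon ring made up of C2, C4, C6 and C9, with a double bond between C4 and C6 and the carbonyl oxygen on C9. C2 has four different substituents and is the one stereocentre of the molecule. One bond breaks: C9-C2 breaks, and the ring is opened there. No bond forms between atoms that were unbonded in the reactant. The other three changes are changes of bond order. C9-C6 rises to a double bond. C4-C2 rises to a double bond. C6-C4 drops to a single bond. The methoxy group, the pyridyl group and the carbonyl oxygen stay on the atoms that bear them in the reactant. The product `CO/[C:2](=[CH:4]/[CH:6]=[C:9]=O)c1ccncc1` is an open chain with a ketene unit at its end: C9 now bears two double bonds, one to the oxygen and one to C6. C2 now bears the methoxy group, the pyridyl group and a double bond to C4, and it is no longer a stereocentre. Counted from the minimum at the reactant end of the path: electronic energies, gas phase, geometries from B3LYP-D3(BJ)/def2-SVP throughout. At B3LYP/def2-SVP this step's barrier is 20.1 kcal/mol, at B3LYP-D3(BJ)/def2-SVP 19.8 kcal/mol: a move by -0.3 kcal/mol. The 95 steps of its class computed alike show -0.6 kcal/mol in the median for that change, eight of ten between -1.0 kcal/mol and -0.3 kcal/mol: this step lies at the upper edge of that span. The barrier at B3LYP/def2-SVP with the class's median added came within 0.4 kcal/mol of the barrier at B3LYP-D3(BJ)/def2-SVP in eight of ten or more of these steps: allow for as much on a next step of the class. On this step itself 20.1 kcal/mol with the median added gives 19.5 kcal/mol, 0.3 kcal/mol from the 19.8 kcal/mol at B3LYP-D3(BJ)/def2-SVP: within that allowance; without the median added the miss is 0.3 kcal/mol; this step is itself among the 95 steps counted.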